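Question: what does exchanging one group do to the barrier and the transition state of this addition of an acid?

The single change between the two structures is the group on one nitrogen: a trifluoromethyl group in `CN=C=NC(F)(F)F` and a benzyl group in `CN=C=NCc1ccccc1`, each reacting with `CC(=O)O`. For the trifluoromethyl member the reaction as drawn is `C[N:8]=[C:5]=NC(F)(F)F.C[C:6](=[O:1])[OH:9]>>C[NH:8]/[C:5](=N/C(F)(F)F)[O:1][C:6](C)=[O:9]`. The benzyl member has the same labels on its reacting atoms. Three bonds form or break: N8-H9 and C5-O1 form, and O9-H9 breaks. Hydrogen H9 passes from O9 to N8, and O1 joins C5. The changed group stands on the nitrogen bonded to C5 that is not N8. It sits on no atom that gains or loses a bond; the atom that carries it is next to C5.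

Two things are open. How high is the barrier in each member? And how do the bonds stand at each transition state?

Unless something else is named, an energy here is an electronic energy at ωB97M-V/def2-TZVP on geometries from B3LYP-D3(BJ)/def2-SVP in the gas phase, and a barrier is counted from the complex of the two partners. For the barrier itself, from the benzyl member to the trifluoromethyl member the barrier in electronic energy above the complex of the two partners at ωB97M-V/def2-TZVP//B3LYP-D3(BJ)/def2-SVP in the gas phase goes down by 2.8 kcal/mol, from 18.0 kcal/mol to 15.2 kcal/mol.

Bond orders are Wiberg bond orders in the IAO basis, at B3LYP-D3(BJ)/def2-SVP. Now the transition state of each member, bond by bond. The nitrogen with the changed group is attached to C5. The bond to ask about is then C5-O1, the new bond at that carbon: how long is it in each member? C5-O1 at the transition state of the trifluoromethyl member, 1.85 Å, is shorter than that bond at the transition state of the benzyl member, 2.10 Å. The hydrogen comes next. What length has the new bond N8-H9? N8-H9 at the transition state of the trifluoromethyl member, 1.43 Å, is longer than that bond at the transition state of the benzyl member, 1.14 Å. And the bond that breaks, O9-H9? O9-H9 at the transition state of the trifluoromethyl member, 1.10 Å, is shorter than that bond at the transition state of the benzyl member, 1.38 Å.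

Which of these bonds is further along within each member? N8-H9 is further along than C5-O1 at the transition state of the benzyl member, and at the transition state of the benzyl member, O9-H9 is further along than C5-O1. O9-H9 and N8-H9 are about equally far along at the transition state of the benzyl member. On the other side of the pair, N8-H9 and O9-H9 are about equally far along at the transition state of the trifluoromethyl member.

Where on the path does each transition state stand? The transition state of the benzyl member is central, and the transition state of the trifluoromethyl member is early. How evenly do the bonds change? The synchronicity at the transition state of the trifluoromethyl member, 0.91, is larger than that at the transition state of the benzyl member, 0.75. Where does each step end? The reaction energy in electronic energy between the minima at the two ends of the path at ωB97M-V/def2-TZVP//B3LYP-D3(BJ)/def2-SVP in the gas phase for the trifluoromethyl member, -17.2 kcal/mol, is lower than that for the benzyl member, -9.4 kcal/mol.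

How far have the three bonds come on average? The mean share of their change in bond order that the three forming and breaking bonds have made at the transition state of the benzyl member, 49%, is larger than that at the transition state of the trifluoromethyl member, 35%. Does this mean share go along with the barrier in this pair? In this pair the lower barrier in electronic energy above the complex of the two partners at ωB97M-V/def2-TZVP//B3LYP-D3(BJ)/def2-SVP in the gas phase goes with the smaller mean share of their change in bond order that the three forming and breaking bonds have made at the transition state.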